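`C[S@@:6]([C@@H:9](C#N)[CH3:1])=[O:8]`

Five atoms make up the ring in which the bonds change at the saddle point: C1, H1, O8, S6 and C9. The reactant `C[S@@:6]([C@@H:9](C#N)[CH3:1])=[O:8]` carries a sulfinyl group on C9, the carbon that also bears the cyano group and the methyl group C1. Within the ring, H1 leaves C1 as C1-H1 breaks and H1-O8 forms, while C9-S6 breaks and sets the sulfur fragment free. C1-C9, drawn single in the reactant, rises to a double bond, and S6-O8 drops to a single bond. The products are the alkene `C=CC#N` and the sulfur fragment `CSO`, so one molecule becomes two in a single step.

The saddle point and the minima on both sides of it were optimised at B3LYP-D3(BJ)/def2-SVP in the gas phase; every other level discussed below is a single point on those geometries. Three questions are open. How high is the barrier at the level of the geometries? What does each of the other levels make of the same step? By how much does the number move with each change of level?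

A convention comes before any energy: unless something else is named, an energy here is an electronic energy at B3LYP-D3(BJ)/def2-SVP in the gas phase, and a barrier is counted from the reactant at its lowest located minimum. For the climb to the five-membered ring, the calculation gives a 19.3 kcal/mol barrier in electronic energy above the reactant at its lowest located minimum at B3LYP-D3(BJ)/def2-SVP in the gas phase. With the same functional family and another basis set, the calculation gives a 23.4 kcal/mol barrier in electronic energy above the reactant at its lowest located minimum at B3LYP/6-31G(d)//B3LYP-D3(BJ)/def2-SVP in the gas phase. With the second functional it gives a 24.2 kcal/mol barrier in electronic energy above the reactant at its lowest located minimum at M06-2X/def2-SVP//B3LYP-D3(BJ)/def2-SVP in the gas phase. The last level in the series yields a 31.4 kcal/mol barrier in electronic energy above the reactant at its lowest located minimum at M06-2X/def2-TZVP//B3LYP-D3(BJ)/def2-SVP in the gas phase.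

The reaction energies form a separate matter, since they refer to the separated alkene and sulfur fragment. Here the calculation gives a reaction energy of 11.6 kcal/mol in electronic energy between the separate, relaxed molecules of the two sides at B3LYP-D3(BJ)/def2-SVP in the gas phase. Next in the series stands a reaction energy of 9.5 kcal/mol in electronic energy between the separate, relaxed molecules of the two sides at B3LYP/6-31G(d)//B3LYP-D3(BJ)/def2-SVP in the gas phase. The second functional gives a reaction energy of 9.1 kcal/mol in electronic energy between the separate, relaxed molecules of the two sides at M06-2X/def2-SVP//B3LYP-D3(BJ)/def2-SVP in the gas phase, and the final level gives a reaction energy of 16.3 kcal/mol in electronic energy between the separate, relaxed molecules of the two sides at M06-2X/def2-TZVP//B3LYP-D3(BJ)/def2-SVP in the gas phase.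

What remains is the displacement of the barrier against the level of the geometries, taken in the same order. According to the calculation, going from B3LYP-D3(BJ)/def2-SVP to B3LYP/6-31G(d)//B3LYP-D3(BJ)/def2-SVP, in electronic energy in the gas phase, raises the barrier, counted from the reactant at its lowest located minimum, by 4.1 kcal/mol. For the second functional, going from B3LYP-D3(BJ)/def2-SVP to M06-2X/def2-SVP//B3LYP-D3(BJ)/def2-SVP, in electronic energy in the gas phase, raises the barrier, counted from the reactant at its lowest located minimum, by 5.0 kcal/mol. What is shown concerns these four levels and this one saddle point, and no ranking of them is offered. For the final level, going from B3LYP-D3(BJ)/def2-SVP to M06-2X/def2-TZVP//B3LYP-D3(BJ)/def2-SVP, in electronic energy in the gas phase, raises the barrier, counted from the reactant at its lowest located minimum, by 12.1 kcal/mol.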